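`C[C:2]#[C:6][C@@H:4](Cc1ccccc1)[O:9][CH:7]=[CH2:5]`

Notes on this one, for later. Start with what hangs where. C4 carries a hydrogen and a benzyl group, and it links O9 to the alkyne carbon C6. The far alkyne carbon C2 carries a methyl group. On the other side of O9 sits the vinyl unit: C7 is bonded to the oxygen, and C5 is its methylene end.

The reaction as drawn: `C[C:2]#[C:6][C@@H:4](Cc1ccccc1)[O:9][CH:7]=[CH2:5]>>C[C:2]([CH2:5][CH:7]=[O:9])=[C:6]=[CH:4]Cc1ccccc1`

C5-C2 forms and O9-C4 breaks. C7-O9 rises to a double bond, so C7 ends up as an aldehyde carbon. C5-C7 drops to a single bond, C2-C6 drops from a triple to a double bond, and C4-C6 rises to a double bond. Read off the drawing, C2 then holds the methyl group and the new link to C5.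

As drawn, from left to right, this step is a propargyl Claisen-type [3,3]-sigmatropic rearrangement to an allene. In the computed transition state, the group on the carbon losing its bond to oxygen is pseudo-equatorial: seen along the breaking bond, it lies farther than that carbon's hydrogen from the carbon beyond the oxygen; the pseudo-axial arrangement was not computed, so this barrier is that of the pseudo-equatorial arrangement alone and is not shown to be the reaction's lowest.

The reacting atoms C5, C7, O9, C4, C6 and C2 form a ring of six atoms at the transition state.

From the structures one would expect a single cyclic transition state and no intermediate, so the path should run in one stage. The forecaster reasoned that the benzyl group on C4 would stabilize partial positive character as O9 departs. It thought that the oxygen side would carry partial negative charge comfortably. It also argued that the rigid, linear alkyne would delay the contact between C5 and C2. It concluded that O9-C4 would change earlier along the path than C5-C2.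

The forecaster expected a strongly exothermic step to pull the transition state toward the reactant side. It reasoned that the stretch needed in the carbon-oxygen bond would keep the transition state from being very early. It concluded that the transition state would be central. The forecaster guessed a barrier height from the methyl group on C2 and the aliphatic group on C4.

Now the path. Unless something else is named, an energy here is an electronic energy at B3LYP-D3(BJ)/def2-SVP in the gas phase, and a barrier is counted from the minimum at the reactant end of the path. Charges are IAO charges and bond orders are Wiberg bond orders in the IAO basis.

Watch C5-C2 and O9-C4: at 24% of the stretch of the path in which the bonds change the electronic energy at B3LYP-D3(BJ)/def2-SVP in the gas phase is 21.0 kcal/mol above the minimum at the reactant end of the path, with C5-C2 at 2.44 Å (bond order 0.14), O9-C4 at 1.71 Å (0.65).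

Where does the transition state lie? The transition state comes at 39% of the stretch of the path in which the bonds change. The blind forecast that the transition state would be central does not hold: judged by how far the bond changes have come, the transition state is early.

How high is the climb? The better single-point treatment gives a 29.8 kcal/mol barrier in electronic energy above the minimum at the reactant end of the path at ωB97M-V/def2-TZVP//B3LYP-D3(BJ)/def2-SVP in the gas phase. Beside it stands a 24.1 kcal/mol barrier in electronic energy above the minimum at the reactant end of the path at B3LYP-D3(BJ)/def2-SVP in the gas phase. The blind forecast of 30.0 kcal/mol for the barrier in electronic energy above the minimum at the reactant end of the path at B3LYP-D3(BJ)/def2-SVP in the gas phase was 5.9 kcal/mol too high.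

The blind forecast that the path would run in one stage holds: the path runs in one stage. On the sequence of O9-C4 and C5-C2, the forecast that O9-C4 would change before C5-C2 along the path has the numbers leaning for it: they put O9-C4 ahead, though not by enough on every measure for a firm call.

Back to the same two bonds, C5-C2 and O9-C4: at 77% of the stretch of the path in which the bonds change the electronic energy at B3LYP-D3(BJ)/def2-SVP in the gas phase is 6.5 kcal/mol above the minimum at the reactant end of the path, with C5-C2 at 1.82 Å (bond order 0.77), O9-C4 at 2.20 Å (0.10).

The point at 77% of that stretch is not the path's end: its energy stands 27.6 kcal/mol above the minimum at the product end of the path. The step as a whole comes out at a -21.1 kcal/mol reaction energy in electronic energy between the minima at the two ends of the path at B3LYP-D3(BJ)/def2-SVP in the gas phase.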